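Question: for the step `c1(ccc(C)c([c:5]1)OC1CCN(CC1)C(=O)CC)N(C[CH:6]=[CH2:2])C(c1ccc(c(C(F)(F)F)c1)CN1CCN(C)CC1)=O>>C(C(N1CCC(CC1)Oc1c(C)ccc2N(C[CH:6][CH2:2][c:5]21)C(c1ccc(CN2CCN(CC2)C)c(c1)C(F)(F)F)=O)=O)C`, how long is the forming bond at the saddle point, and how large is the barrier?

C5 is the radical carbon of the aryl ring. It sits between the ring carbon bearing the ether oxygen and the ring carbon bearing the amide nitrogen. That nitrogen carries the benzoyl group and the allyl group, whose alkene joins C6 to the terminal methylene carbon C2. C2-C5 forms, and C2-C6 becomes a single bond. The product has a ring through C5, C2 and C6, with the radical centre on C6. In kind, the step is an attack of an aryl radical on an allyl group that makes a six-membered ring.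

The forecaster reasoned that an aryl radical would be very reactive, because its unpaired electron sat in a high-energy, localised orbital. It expected a strongly exothermic closure, with a strong new carbon-carbon bond gained for the alkene pi bond alone. The transition state should therefore be early. The forecaster thought the short tether would add a cost. The planar amide nitrogen should stiffen that tether, and the benzoyl group should restrict its motion. The forecaster assumed a partly prefolded reactant. The forecaster concluded that the forming bond would remain long at the transition state.

For the forming bond the computation yields C2-C5 measuring 2.32 Å in the transition structure, against C2-C5 at 1.51 Å at the product end. The blind guess of 2.30 Å for C2-C5 in the transition structure lay 0.02 Å too short. On the alkene side, the computed structures carry C2-C6 at 1.32 Å at the start of the path, C2-C6 at 1.35 Å at the transition state and C2-C6 at 1.49 Å at the product end.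

Now the height. Both energies and geometries stem from OrbMol v2, which is a neural network potential. Energies are gas-phase electronic energy, measured from the minimum at the start of the path. The step faces an 8.1 kcal/mol barrier. The blind guess of 8.0 kcal/mol for the barrier proved 0.1 kcal/mol too low. The balance of the step is a reaction energy of -32.6 kcal/mol, from start to end of the path. The path began from one initial conformer. The potential was built to copy ωB97M-V in def2-TZVPD.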